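Which bonds change along the path of the step `C[C:6](=[O:9])[N:3](c1ccncc1)[Si:2](C)(C)C>>C/[C:6]([O:9][Si:2](C)(C)C)=[N:3]\c1ccncc1`, how high is its barrier and where does its transition state lie?

At the reactant end of the path stands `C[C:6](=[O:9])[N:3](c1ccncc1)[Si:2](C)(C)C`, with each bond as drawn. N3 carries three groups: the carbonyl carbon C6, the silicon atom Si2 with its three methyl groups, and a pyridine ring joined through the ring carbon opposite the ring nitrogen. C6 holds a methyl group and is doubly bonded to O9, and O9 has no other neighbour. Neither side of the arrow bears a formal charge.

Across the arrow stands `C/[C:6](=[N:3]\c1ccncc1)[O:9][Si:2](C)(C)C`. There O9 joins C6 to Si2, and N3 is bonded to C6 and to the ring. Si2 has four neighbours on both sides: three methyl carbons and one further atom. The six-membered pyridine ring holds one nitrogen atom and appears in both structures with its bonds as drawn. N3 and O9 are bonded to C6 in both structures, so the silyl group passes between two neighbours of one carbon.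

Four bonds change. The new bond Si2-O9 forms and Si2-N3 breaks. C6-O9 drops to a single bond and N3-C6 rises to a double bond.

The step drawn here, read from left to right, is a 1,3-shift of a silyl group from nitrogen to oxygen.

Four questions are open. How many stages does the path have? How high is the barrier? Where on the path does the transition state lie? Do the two bonds at silicon change together or one after the other?

Throughout, energies are given in electronic energy at B3LYP-D3(BJ)/def2-SVP in the gas phase, unless something else is named, and a barrier is counted from the minimum at the reactant end of the path. For the bonds, the bond orders are of Wiberg's kind, in the IAO basis.

On the climb, the atoms to watch are Si2, O9 and N3: the distance from silicon to each of its two partners, and the bond order of each contact.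

At 1% of the stretch of the path in which the bonds change the electronic energy at B3LYP-D3(BJ)/def2-SVP in the gas phase is 6.1 kcal/mol above the minimum at the reactant end of the path, with Si2-O9 at 2.60 Å (bond order 0.07), Si2-N3 at 1.87 Å (0.70).

Next to look at is the top of the climb, and with it the shape of the whole path. The path runs in one stage. The calculation gives a barrier in electronic energy above the minimum at the reactant end of the path at B3LYP-D3(BJ)/def2-SVP in the gas phase that comes to 16.7 kcal/mol. Beside it stands a barrier in electronic energy above the minimum at the reactant end of the path at ωB97M-V/def2-TZVP//B3LYP-D3(BJ)/def2-SVP in the gas phase that comes to 15.2 kcal/mol.

The place of the saddle point is the next matter. The transition state comes at 41% of the stretch of the path in which the bonds change. Judged by how far the bond changes have come, the transition state is central.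

That leaves the two bonds at silicon, each taken by the point where its change is at the midway mark. Si2-O9 is half changed at 39% of the stretch of the path in which the bonds change. Si2-N3 is half changed at 47% of that stretch.

Past the top, the same three atoms are worth a look once more, now close to the end of the stretch.

At 98% of the stretch of the path in which the bonds change the electronic energy at B3LYP-D3(BJ)/def2-SVP in the gas phase is 5.9 kcal/mol above the minimum at the reactant end of the path, with Si2-O9 at 1.76 Å (bond order 0.66), Si2-N3 at 2.65 Å (0.07). At 98% of that stretch the path is not yet at its end: the energy there lies 5.2 kcal/mol above the minimum at the product end of the path. The step has a reaction energy of 0.7 kcal/mol in electronic energy between the minima at the two ends of the path at B3LYP-D3(BJ)/def2-SVP in the gas phase.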